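How high is the barrier of the step `n1[c:7]([Cl:2])c(NC(CC)CC)nc(CC)c1-c1c(Cl)cc(cc1)Cl.c1ccc[n-:1]1>>c1(cc(c(cc1)-c1n[c:7](c(nc1CC)NC(CC)CC)-[n:1]1cccc1)Cl)Cl.[Cl-:2]`, and how long are C7-N1 and C7-Cl2 at its transition state? The forecaster saw only the structures, the bonds that change, the level, the medium and the question; it saw no number of the calculation. The step is an attack of an anionic nucleophile at a halogen-bearing aromatic carbon. The substrate has a six-membered ring with two ring nitrogens. C7 bears Cl2, and a ring carbon next to C7 bears a secondary amino group. Two bonds change: C7-N1 forms and C7-Cl2 breaks.

The forecaster reasoned that the two ring nitrogens would make the ring electron-poor. It reasoned that the dichlorophenyl group would help a little by withdrawing electrons. The amino group beside C7 should push electron density into the ring and deactivate this position. The forecaster assumed that the pyrrolide would be a fairly weak nucleophile with its charge spread over its ring. The amine hydrogen should bind the pyrrolide nitrogen strongly, and the forecaster judged that part of this binding would be given up when the anion turned toward C7. The forecaster argued that these features would raise the barrier. The forecaster also judged that the deactivated ring would keep the transition state from being very early. It expected C7-N1 in the transition structure to be well formed and clearly longer than in the product. It expected C7-Cl2 to be clearly stretched from its length in the substrate.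

Both geometries and energies come from OrbMol v2, which is a neural network potential. Barriers start from the partners' complex, as gas-phase electronic energy, if nothing else is said. This step has a 13.0 kcal/mol barrier. The blind forecast of 18.0 kcal/mol for the barrier proved 5.0 kcal/mol too high. The step also has a -34.2 kcal/mol reaction energy between the path's two minima, with the products still together as one complex. The path was followed from a single initial conformer.

Now the geometries. GFN2-xTB gave both the charges and the Wiberg bond orders. The optimised reactant has C7-Cl2 of length 1.75 Å at the reactant end. The optimised product has C7-N1 measuring 1.41 Å at the path's product end. The saddle point shows C7-N1 at 1.88 Å at the transition state. The forecast of 1.85 Å for C7-N1 came out 0.03 Å too short. The saddle point carries a C7-N1 bond order of 0.48 and a C7-Cl2 bond order of 0.84. The saddle point also shows a C7-Cl2 distance of 1.82 Å in the transition state. The guess of 2.05 Å for C7-Cl2 turned out 0.23 Å too long. The potential imitates ωB97M-V/def2-TZVPD. The energy of the saddle point was lowered by three tenths of a kcal/mol, a correction fitted to DFT on related steps.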